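The bonds to be made and broken are read from the labelled reaction `CC[C:7]#[N+:3][CH2-:2].C[C:8]#[C:4]c1ccccn1>>CC[C:7]1=[N:3][CH2:2][C:8](C)=[C:4]1c1ccccn1`. As drawn, from left to right, this step is a 1,3-dipolar cycloaddition of a nitrile ylide to an alkyne. Two bonds form, C7-C4 and C2-C8, and no bond breaks as drawn. The nitrile ylide `[CH2-:2][N+:3]#[C:7]CC` has three atoms in a row: C2, a methylene carbon with a formal negative charge; N3, a nitrogen with a formal positive charge; and C7, joined to N3 by a triple bond and bearing an ethyl group. The alkyne `C[C:8]#[C:4]c1ccccn1` has its triple bond between C8, which bears a methyl group, and C4, which bears a pyridine ring through the ring carbon adjacent to the ring nitrogen. In the product `CC[C:7]1=[N:3][CH2:2][C:8](C)=[C:4]1c1ccccn1`, C7-N3 is a double bond and C4-C8 is a double bond, each drawn as a triple bond in its reactant. The five-membered ring of the product consists of C7, N3, C2, C8 and C4, and the product carries no formal charges. The structures are the gas-phase ones throughout, and a solvent model is laid on them in single-point calculations; the level is B3LYP-D3(BJ)/def2-SVP throughout, and the kind of energy is electronic; a barrier is counted from the separated molecules. For this step the calculation gives a barrier of 4.2 kcal/mol in the gas phase and of 7.1 kcal/mol in a conductor-like polarizable continuum model of acetonitrile; that makes a shift of +2.9 kcal/mol. Across the 305 steps counted in this class, the median shift of the barrier is +1.8 kcal/mol; eight of ten lie between +1.1 kcal/mol and +2.6 kcal/mol; this step is one of the counted; it lies above that span. Should a further step of the class come up, add 1.8 kcal/mol to the value in the gas phase, and the result estimates that step's barrier in the conductor-like model of acetonitrile, in most cases within 0.8 kcal/mol, the farthest that the span runs from its median; the margin tells how well the one medium's barrier can stand in for the other's, nothing on the continuum model's accuracy. With this step's own numbers the rule reads 4.2 kcal/mol plus 1.8 kcal/mol, or 6.0 kcal/mol; the calculation in the conductor-like model of acetonitrile gives 7.1 kcal/mol; the gap, 1.1 kcal/mol, lies outside the margin; with nothing added the gap would be 2.9 kcal/mol.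

How often such an estimate holds was counted on some computed cases of the class; for further cases it may hold less often.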